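`CC(C)/[CH:6]=[S+:3]/[O-:9].Fc1c(F)c(F)c([C:5]#[CH:8])c(F)c1F`

Five atoms make up the ring in which the bonds change: C6, S3, O9, C8 and C5. Which molecules bring them? The reaction as drawn is `CC(C)/[CH:6]=[S+:3]/[O-:9].Fc1c(F)c(F)c([C:5]#[CH:8])c(F)c1F>>CC(C)[C@H:6]1[S:3][O:9][CH:8]=[C:5]1c1c(F)c(F)c(F)c(F)c1F`. As drawn, from left to right, this step is a 1,3-dipolar cycloaddition of a sulfine (a thiocarbonyl oxide) to an alkyne.

The sulfine brings three of the five atoms. C6 carries a hydrogen and an isopropyl group and is drawn with a double bond to S3. S3 also holds O9, with a formal positive charge on S3 and a formal negative charge on O9. The alkyne brings the other two atoms. C5 and C8 are the two ends of its triple bond: C5 carries the pentafluorophenyl ring and C8 carries a hydrogen.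

Which bonds have to change? In the drawn product C6 is bonded to C5 and O9 to C8, so two new bonds form and a five-membered ring closes. C6-S3 drops to a single bond. C5-C8 is drawn as a double bond in the product. S3 stays bonded to both C6 and O9, and the formal charges on S3 and O9 are gone. The isopropyl group and the pentafluorophenyl ring now stand on neighbouring ring atoms, C6 and C5, and the hydrogen on C8 stands beside O9.

That leaves the questions for the path. Where does the transition state lie? How high is it? Do the two new bonds change together or one after the other? And what is the energy of the whole step? Two conventions hold for all that comes. Energies are given in electronic energy at B3LYP-D3(BJ)/def2-SVP in the gas phase, unless something else is named, and a barrier is counted from the complex of the two partners. The bond orders are of Wiberg's kind, in the IAO basis and the charges are IAO charges.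

What is there to look at near the start of the stretch? The atoms to watch are the pairs that have to bond, C6 with C5 and O9 with C8. 1% into the stretch of the path in which the bonds change, the electronic energy at B3LYP-D3(BJ)/def2-SVP in the gas phase stands at 7.5 kcal/mol above the complex of the two partners; C6-C5 is 2.75 Å long (bond order 0.04), O9-C8 is 2.40 Å long (0.08).

Where, then, does the saddle point stand? On the computed path, the transition state comes at 36% of the stretch of the path in which the bonds change. Judged by how far the bond changes have come, the transition state is early.

How high is that saddle point? In the calculation the climb comes out as a barrier of 16.9 kcal/mol in electronic energy above the complex of the two partners at B3LYP-D3(BJ)/def2-SVP in the gas phase. Beside it stands a barrier of 25.4 kcal/mol in electronic energy above the complex of the two partners at ωB97M-V/def2-TZVP//B3LYP-D3(BJ)/def2-SVP in the gas phase.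

How many stages does the path have? The path has a single stage.

That brings back the question of the two new bonds. Each of them has its own mark on the stretch. O9-C8 reaches half of its change at 45% of the stretch of the path in which the bonds change, and C6-C5 reaches half of its change at 54% of that stretch.

The next place to look lies beyond the saddle point, at the same two pairs of atoms, C6 with C5 and O9 with C8. 51% into the stretch of the path in which the bonds change, the electronic energy at B3LYP-D3(BJ)/def2-SVP in the gas phase stands at 11.7 kcal/mol above the complex of the two partners; C6-C5 is 2.26 Å long (bond order 0.46), O9-C8 is 1.73 Å long (0.68). At 51% of that stretch the path is not yet at its end: the energy there lies 70.9 kcal/mol above the minimum at the product end of the path. Over the whole step the calculation finds a reaction energy of -59.2 kcal/mol in electronic energy between the minima at the two ends of the path at B3LYP-D3(BJ)/def2-SVP in the gas phase. A basis as small as def2-SVP describes oxidised sulfur poorly. On the same geometries the more reliable ωB97M-V/def2-TZVP gives this step a reaction energy of -49.2 kcal/mol.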